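`C[C@:2]12C[C@H](C3CC3)[C@H:4]([CH:3]=[N:7]1)[N:5]=[N:6]2>>C[C:2]1=[N:7][CH:3]=[CH:4][C@@H](C2CC2)C1.[N:5]#[N:6]`

`CNC(=O)[C@H]1C[C@@:2]2(C)[N:7]=[CH:3][C@@H:4]1[N:5]=[N:6]2>>CNC(=O)[C@H]1C[C:2](C)=[N:7][CH:3]=[CH:4]1.[N:5]#[N:6]`

Taken from left to right as drawn, each of the two reactions is a retro-Diels-Alder loss of dinitrogen from the bridged adduct of an azine and an alkene or allene.

One group separates the two reactions: the cyclopropyl member carries a cyclopropyl group on the ring carbon where the methylcarbamoyl member carries a methylcarbamoyl group, attached through its carbonyl carbon. The left-hand side of each reaction is a single bridged bicyclic molecule. Its bridgeheads are C2, which bears a methyl group, and C4. Three bridges of two atoms join them: N6 and N5, double-bonded to each other; N7 and C3, also double-bonded to each other; and a methylene carbon on C2 with the substituted carbon on C4. The right-hand side of each reaction holds two molecules: dinitrogen and a six-membered ring containing one nitrogen atom. In both members, C2-N6 breaks and N5-C4 breaks. N5-N6 is a triple bond on the right-hand side. C2-N7 rises to a double bond, C4-C3 rises to a double bond, and C3-N7 drops to a single bond. The changed group sits next to C4 on the left-hand side, one carbon further from C2. On the right-hand side, its carbon is again bonded to C4 and to the methylene carbon on C2.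

Lower means more negative or less positive, and a lower member is named only where the two differ by more than 1.0 kcal/mol; neither the kind of energy nor the medium changes: each number is an electronic reaction energy in the gas phase; either member's reaction energy is a difference between the separate, relaxed molecules of the two sides: right-hand side less left-hand side; the four numbers rest on the structures optimised at B3LYP-D3(BJ)/def2-SVP.

The cyclopropyl member's reaction energy at B3LYP-D3(BJ)/def2-SVP amounts to -31.5 kcal/mol, the methylcarbamoyl member's to -33.6 kcal/mol: a difference of 2.1 kcal/mol, and the methylcarbamoyl member lies lower.

The reaction energies at B3LYP-D3(BJ)/def2-TZVP are -36.8 kcal/mol (the cyclopropyl member) and -39.8 kcal/mol (the methylcarbamoyl member); the two differ by 3.0 kcal/mol, with the methylcarbamoyl member the lower.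

Run the methylcarbamoyl member's reaction forwards and the cyclopropyl member's backwards, on paper: the energy of that exchange is the methylcarbamoyl member's reaction energy less the cyclopropyl member's.

As the level changes, the cyclopropyl member's reaction energy shifts by -5.3 kcal/mol, the methylcarbamoyl member's by -6.2 kcal/mol; the difference reads -2.1 kcal/mol at B3LYP-D3(BJ)/def2-SVP and -3.0 kcal/mol at B3LYP-D3(BJ)/def2-TZVP and so changes by 0.9 kcal/mol.

From 385 reactions of this class 416 pairs were formed and counted: 0.2 kcal/mol is the median size of a difference's change, 5.7 kcal/mol that of a reaction energy's shift; in eight pairs out of ten the change is 0.5 kcal/mol or less; a lower member can be named at B3LYP-D3(BJ)/def2-SVP in 191 pairs: at B3LYP-D3(BJ)/def2-TZVP the same member is lower in 182, the other in none, and the call is too close in 9; the pairs counted for the class include this pair.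

If a further pair from the class is to be judged, take the difference at B3LYP-D3(BJ)/def2-TZVP to be its value at B3LYP-D3(BJ)/def2-SVP: within 0.5 kcal/mol of that value eight times out of ten; in 182 of the 191 ranked pairs the lower member stays the same; for a single reaction energy the median shift is 5.7 kcal/mol: at least twice a difference's 0.2 kcal/mol; what is measured is the change of level, not the error of either level.

In this pair the difference changes by 0.9 kcal/mol, outside the rule's 0.5 kcal/mol; the methylcarbamoyl member stays the lower member, at B3LYP-D3(BJ)/def2-SVP and at B3LYP-D3(BJ)/def2-TZVP.

How often such an estimate holds was counted on some computed cases of the class; for further cases it may hold less often.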